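Which bonds have to be made and broken in `C[N:3]1[CH2:7][CH2:1][C:8]1=O>>C[N:3]=[C:8]=O.[CH2:7]=[CH2:1]`?

As drawn, from left to right, this step is a [2+2] cycloreversion of a beta-lactam to an alkene and an isocyanate.

Two bonds have to break: C1-C8 and C7-N3. They share no atom, and both lie in the ring. On the product side C1-C7 rises to a double bond and N3-C8 rises to a double bond.

What stands on the left? One molecule, the beta-lactam `CN1CCC1=O`, a four-membered ring of one nitrogen and three carbons.

What stands on the right? Two molecules. One is the isocyanate `C[N:3]=[C:8]=O`, in which N3 and C8 are the double-bonded pair. The other is the alkene `[CH2:7]=[CH2:1]`, whose two carbons are C1 and C7.

What sits at the reacting atoms? N3 bears a methyl group, C8 bears the carbonyl oxygen, and C1 and C7 are bare methylene carbons, each with two hydrogens.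

Energies, geometries and harmonic frequencies alike come from B3LYP-D3(BJ)/def2-SVP, gas phase; each reaction energy is the difference between the separate, relaxed molecules of the two sides: what the product side has, less what the reactant side has; throughout this class one molecule becomes two; free energies are for ideal gases at 298.15 K, each species at 1 atm. The electronic reaction energy of this step, 19.4 kcal/mol, becomes 3.2 kcal/mol in free energy: the correction amounts to -16.2 kcal/mol. One molecule ends as two, so vibration has turned into free motion: the entropy term alone comes to -13.3 kcal/mol; zero-point energy and thermal enthalpy make up the other -2.9 kcal/mol of the correction.

Leaving the class aside and counting all 8,144 computed steps in which one molecule becomes two, none larger than 24 non-hydrogen atoms, the median correction is -15.1 kcal/mol, four in five from -17.1 kcal/mol to -13.3 kcal/mol; for a step whose class is not counted, that gives: electronic reaction energy less 15.1 kcal/mol, margin 2.0 kcal/mol. That margin comes from the steps counted, most of which lose a small molecule, and does not hold for every class: many steps that split a molecule take off about 18 kcal/mol.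

The 46 steps counted for this class have their median correction at -16.8 kcal/mol, and four in five of the corrections lie between -17.9 kcal/mol and -16.2 kcal/mol; this step's own correction lies at the upper end of that range. To estimate the reaction energy in free energy of a further step of this class, take 16.8 kcal/mol off its electronic reaction energy and allow 1.1 kcal/mol, that range's farthest reach from its median; the two margins come from how far the corrections scatter; the error of the level itself is in neither.

This step by the coarser rule: 4.3 kcal/mol, against 3.2 kcal/mol from the calculation, a gap of 1.1 kcal/mol, inside that rule's margin of 2.0 kcal/mol. With the class's median instead, 19.4 kcal/mol less 16.8 kcal/mol makes 2.6 kcal/mol, 0.6 kcal/mol away from the computed 3.2 kcal/mol, inside the class's margin of 1.1 kcal/mol; of the two the class's rule lands nearer.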